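`c1cc(C/[C:8](=[O+:7]/[O-:6])[CH2:2]c2ccncc2)ccn1>>c1cc(C/[C:8]([O:7][OH:6])=[CH:2]/c2ccncc2)ccn1`

`O=CC/[C:8]([CH2:2]C=O)=[O+:7]/[O-:6]>>O=CC/[C:8](=[CH:2]/C=O)[O:7][OH:6]`

Each of the two reactions drawn here, read from left to right, is a 1,4-shift of a hydrogen from the syn alkyl group of a carbonyl oxide to its end oxygen.

The two structures differ in the group on C2. The 4-pyridyl member carries a six-membered pyridine ring there, bonded through the ring carbon opposite its nitrogen; the formyl member carries a formyl group, a carbon with a double bond to oxygen and a hydrogen of its own. The same group also stands on the second methylene carbon attached to C8, and that arm holds no bond that forms or breaks. Each reactant is a carbonyl oxide with two identical arms. C8 is the central carbon, doubly bonded to O7, which bears the formal positive charge; O7 is singly bonded to the end oxygen O6, which bears the formal negative charge. C2 is a methylene carbon bonded to C8, and H2 is one of its two hydrogens. In both members the H2-C2 bond breaks and the H2-O6 bond forms. C2-C8 rises to a double bond, and C8-O7 drops to a single bond. The changed group therefore sits directly on a reacting atom, C2, the atom from which H2 departs. Each product is a neutral vinyl hydroperoxide: the former H2 is bonded to O6, O6 to O7 and O7 to C8, and the alkene carbon C2 bears the 4-pyridyl group or the formyl group.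

Two barriers that lie 1.0 kcal/mol or less apart count as too close to call; electronic energy and the level B3LYP-D3(BJ)/def2-SVP hold for every barrier here; both members' barriers are counted from the reactant at its lowest located minimum; both media are asked on one set of geometries, optimised in the gas phase.

In the gas phase the calculation gives 18.7 kcal/mol for the 4-pyridyl member and 14.6 kcal/mol for the formyl member; between the two lies a gap of 4.1 kcal/mol, the formyl member being the lower.

The 4-pyridyl member's barrier stands at 19.9 kcal/mol and the formyl member's at 15.3 kcal/mol in a conductor-like polarizable continuum model of toluene; the gap is 4.6 kcal/mol, and the lower barrier is the formyl member's.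

Set against the gas phase, the conductor-like model of toluene moves the 4-pyridyl member's barrier by +1.2 kcal/mol and the formyl member's by +0.7 kcal/mol; the gap, the formyl member's barrier less the 4-pyridyl member's, goes from -4.1 kcal/mol to -4.6 kcal/mol: a move of 0.5 kcal/mol.

Taking the counted pairs of the class together, 82 pairs of 38 reactions, the sizes of the moves have these medians: 1.1 kcal/mol for a barrier, 0.4 kcal/mol for a gap; for eight of ten gaps the move is 1.0 kcal/mol or less; counted over the 54 pairs whose gap is called in the gas phase: the same order in the conductor-like model of toluene in 48, the other order in none, too close to call in 6; this pair is among those counted.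

If a further pair of this class is in question, the estimate of the gap in the conductor-like model of toluene is the gap in the gas phase, to within 1.0 kcal/mol in eight cases of ten; against a gap's 0.4 kcal/mol, a barrier's own median move is 1.1 kcal/mol: twice as much or more; the 1.0 kcal/mol comes from the spread of the gaps' moves and holds nothing of the error of the continuum model.

Here the gap moves by 0.5 kcal/mol and so lies within the 1.0 kcal/mol that eight of ten keep; the formyl member has the lower barrier in the gas phase and in the conductor-like model of toluene alike: the order holds.

How often such an estimate holds was counted on some computed cases of the class; for further cases it may hold less often.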